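You want the bonds that have to be made and broken, and the atom labels in this step name them: `[N-:8]=[N+:6]=[O:5].COC(=O)C1=CC(=O)[CH:1]=[CH:7]C1=O>>COC(=O)C1=CC(=O)[C@@H:1]2[O:5][N:6]=[N:8][C@@H:7]2C1=O`.

As drawn, from left to right, this step is a 1,3-dipolar cycloaddition of nitrous oxide to an alkene.

Which bonds are new on the product side? O5-C1 and N8-C7: two bonds form, each joining one end of the small molecule to a ring carbon of its partner. And which are gone? No pair of bonded atoms comes apart here, but O5-N6 drops to a single bond, and C1-C7 drops to a single bond.

What are you looking at on the left? The small molecule is an unbranched chain of three atoms, with N8 at one end carrying a formal negative charge, N6 in the middle carrying a formal positive charge, and O5 at the other end. Its partner is a six-membered carbon ring with two ketone carbonyl groups opposite each other and a methyl ester group on one ring carbon. C1 and C7 are neighbours in that ring, and each bears one hydrogen. What sets them apart? C7 is bonded to the carbonyl carbon whose other ring neighbour carries the ester group, while C1 is bonded to the other carbonyl carbon.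

And on the right? You have one molecule with two rings and no formal charges. A new five-membered ring runs C1, O5, N6, N8, C7 and shares C1-C7 with the six-membered ring. C1 and C7 are now drawn as stereocentres.

Reaction energies are differences between the separate, relaxed molecules of the two sides; only the level of the energy changes: the geometries are those of B3LYP-D3(BJ)/def2-SVP; electronic energies in the gas phase are used throughout.

This step's reaction energy is 4.4 kcal/mol at B3LYP-D3(BJ)/def2-SVP and -1.4 kcal/mol at ωB97M-V/def2-TZVP: the reaction energy shifts by -5.8 kcal/mol; the reaction energy's sign turns between the two levels.

For this class (152 counted steps), the shift has a median of -5.0 kcal/mol, eight of ten from -6.2 kcal/mol to -3.9 kcal/mol; this step is among those counted and lies inside that span.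

With a further step of this class in hand, take 5.0 kcal/mol off its reaction energy at B3LYP-D3(BJ)/def2-SVP to estimate the one at ωB97M-V/def2-TZVP, give or take 1.2 kcal/mol, that span's farthest reach from its median; that margin is on the change of level alone.

This step by the rule: 4.4 kcal/mol less 5.0 kcal/mol comes to -0.6 kcal/mol; at ωB97M-V/def2-TZVP the calculation gives -1.4 kcal/mol; the difference, 0.8 kcal/mol, is inside the margin.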